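The problem: for the reaction `C=[C:6]=[N:5][C:1]#[C:9]C.N=[CH2:7]>>[H]/N=[CH:7]/[C:9](C)=[C:1]=[N:5][CH:6]=C`, how high is the barrier above the two reactants, and where does the transition state stand between the reactant side and the product side?

The RGD1 data set gives the saddle point and the energies: electronic energies at B3LYP-D3/TZVP in the gas phase, each side as the set optimised it, each molecule on its own. Ours, on the set's geometries, are the bond orders (Wiberg, IAO basis) and the IAO charges, at B3LYP-D3(BJ)/def2-SVP. The set assigned the saddle point to this reaction with a trained classifier, and it reports no path followed from it at a DFT level.

Which bonds change? Reading the drawn structures, H7 is bonded to C7 in `[CH2:7]=N` and to C6 in the product `[H]/N=[CH:7]/[C:9](C)=[C:1]=[N:5][CH:6]=C`. C7-H7 breaks, C6-H7 forms, and C9-C7 forms as the new carbon-carbon bond. Between them C9-C1 drops to a double bond, N5-C1 rises to a double bond, and C6-N5 drops to a single bond.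

What kind of transition state is this? The reacting atoms H7, C7, C9, C1, N5 and C6 form a ring of six atoms.

How high should the barrier be? The forecaster reasoned that the bond from the imine carbon to its hydrogen is strong and has no neighbouring group to help it break. It thought that the carbon receiving the hydrogen takes it readily and that the methyl-bearing carbon would bond to the imine carbon without much trouble. The forecaster argued that the triple bond and the cumulated unit would both give up conjugation at the saddle point.

The calculation gives a barrier of 51.3 kcal/mol above the separate reactants. On the barrier: the blind forecast of 35.0 kcal/mol for the barrier was 16.3 kcal/mol too low. Beside it the calculation gives a reaction energy that comes to -44.0 kcal/mol. For the back reaction it gives a reverse barrier above the product that comes to 95.3 kcal/mol.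

How far has the hydrogen come? The forecaster expected the hydrogen to sit closer to the carbon it leaves than to the carbon it joins.

The saddle point of the calculation shows lengths of 1.27 Å for C6-H7 and 2.21 Å for C9-C7 and 1.47 Å for C7-H7 at the transition state. On the forming bond to hydrogen: the forecast of 1.50 Å for C6-H7 was 0.23 Å too long. On the breaking one: the forecast of 1.30 Å for C7-H7 was 0.17 Å too short.

How do the bond orders place each bond? On the hydrogen: C6-H7 stands at 61% of its change in bond order, and C7-H7 stands at 60% of its change in bond order. For the carbon-carbon bond, C9-C7 stands at 33% of its change in bond order. Over all three, the three forming and breaking bonds have made 51% of their change in bond order on average.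

The answer: a barrier of 51.3 kcal/mol above the separate reactants at B3LYP-D3/TZVP; a central transition state.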